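At the reactant end of the path, before any bond has started to change, there stands one neutral molecule, whose sole ring is a benzene ring. The step as drawn is `ClC(Cl)(Cl)[C:9](=[NH:2])[O:3][CH2:8]/[CH:6]=[CH:5]/c1ccc(Br)cc1>>ClC(Cl)(Cl)[C:9]([NH:2][C@H:5](c1ccc(Br)cc1)[CH:6]=[CH2:8])=[O:3]`. As drawn, from left to right, this step is a [3,3]-sigmatropic rearrangement of an allylic imidate to an amide (the Overman type).

C9 is the imidate carbon of the reactant. It holds three substituents: the trichloromethyl group, a double bond to N2, and a single bond to O3. N2 bears one hydrogen. O3 is joined to C8, a methylene carbon with two hydrogens, and C8 is joined to C6. C6 and C5 share the double bond of the allylic part, each with one hydrogen. The substituents on that double bond are drawn trans: C8 on C6, and on C5 the benzene ring, which has a bromine para to its point of attachment. The reacting atoms thus run in an open chain N2, C9, O3, C8, C6, C5, and N2 and C5 stand at its two ends.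

In the product these six atoms are connected differently. N2-C5 forms. O3-C8 breaks. C9-O3 rises to a double bond, and N2-C9 drops to a single bond, so the imidate unit becomes an amide, with O3 as its carbonyl oxygen and N2 as its nitrogen, still bearing one hydrogen. In the allylic part, C8-C6 rises to a double bond and C6-C5 drops to a single bond, so C8 becomes the methylene end of a terminal alkene. C5 ends up bonded to N2, C6, the bromophenyl ring and its hydrogen. These are four different substituents, so C5 is a stereocentre in the product, which is drawn with one configuration there.

The groups at the reacting atoms stay in place through the step: the trichloromethyl group on C9 and the bromophenyl ring on C5. At the saddle point the reacting atoms form a ring of six atoms, in a chair.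

At B3LYP-D3(BJ)/def2-SVP in the gas phase: electronic energies, counted from the minimum at the reactant end of the path; a bond's progress is the share made of its change in Wiberg bond order between the path's two ends. 28.8 kcal/mol up to the saddle point, -12.9 kcal/mol from end to end of the path. The saddle point in numbers: N2-C5 2.26 Å (bond order 0.26) and O3-C8 2.06 Å (bond order 0.31). There the two forming and breaking bonds have come 46% of their way on the mean; in its class, 127 steps computed alike, the median is 45% and eight of ten lie between 41% and 47%: this step lies at the upper edge of that span, within a point of its end. Up to a reaction energy of -20.0 kcal/mol, their median, these steps make up the more downhill half, with saddle points at a median of 44%; the other half at 46%: 2 points apart, the more downhill half the less far along, but step by step the tie is weak (a correlation of +0.46 between reaction energy and progress; under +0.50): in this class the two halves do not part clearly; this step is of the less downhill half. From class to class: of the 159 classes computed alike, the third whose median reaction energies are the most downhill (-108.0 kcal/mol to -34.6 kcal/mol) has its classes' saddle points at a median of 26%, the middle third 39%, the third at the uphill end (-9.5 kcal/mol to +38.3 kcal/mol) 51%; this step's class, at -20.0 kcal/mol, is of the middle third; for related steps textbooks know this direction, the more downhill the earlier the saddle point, as the Hammond postulate. Over the steps of this step's class the bond in N2-C5's place is the further along at the saddle point in 0 of every 100, the one in O3-C8's place in 94; in 6 the two are level or no call can be made; in this step O3-C8 is the further along. In this step's class the bonds have come within 4 points of the class's median in eight of ten or more of the steps: so much to allow for on a next step of the class.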